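`Br/[CH:5]=[CH:1]/[CH:8]=[CH2:6].C[C:2](C(=O)C(F)(F)F)=[CH2:7]`

The ring of atoms in which the bonds change has six members: C5, C1, C8 and C6 of the bromodiene, with C7 and C2 of the trifluoromethyl ketone. The reaction as drawn is `Br/[CH:5]=[CH:1]/[CH:8]=[CH2:6].C[C:2](C(=O)C(F)(F)F)=[CH2:7]>>C[C@:2]1(C(=O)C(F)(F)F)[C@H:5](Br)[CH:1]=[CH:8][CH2:6][CH2:7]1`. The step drawn here, read from left to right, is a Diels-Alder reaction. Two bonds form, C6-C7 and C5-C2. C1-C5, C6-C8 and C7-C2 each drop to a single bond, and C8-C1 rises to a double bond. The optimised transition state is exo, with the trifluoroacetyl group as the reference group, and s-cis at the carbonyl group on C2.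

How high is the barrier of this step, and what becomes of that number when the kind of energy or the starting point of the count changes? Here the level is ωB97M-V/def2-TZVP//B3LYP-D3(BJ)/def2-SVP in the gas phase, energies are told in electronic energy and a barrier is measured from the separated molecules, save where something else is named. On that footing, the step has a barrier that comes to 17.9 kcal/mol in electronic energy above the separated molecules at ωB97M-V/def2-TZVP//B3LYP-D3(BJ)/def2-SVP in the gas phase.

What do the vibrations do to this number? With zero-point energy included, the step has a barrier that comes to 19.6 kcal/mol in electronic energy with zero-point energy above the separated molecules at ωB97M-V/def2-TZVP//B3LYP-D3(BJ)/def2-SVP in the gas phase. Enthalpy comes next, with a barrier that comes to 18.9 kcal/mol in enthalpy above the separated molecules at ωB97M-V/def2-TZVP//B3LYP-D3(BJ)/def2-SVP in the gas phase. Free energy follows, and the calculation arrives at a barrier that comes to 33.0 kcal/mol in free energy (harmonic, 1 atm) above the separated molecules at ωB97M-V/def2-TZVP//B3LYP-D3(BJ)/def2-SVP in the gas phase.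

How are the soft vibrations treated? The treatment of low modes after Grimme gives each vibration an entropy between that of a harmonic oscillator and that of a free rotor, the closer to the rotor the softer the vibration, while zero-point energy and enthalpy stay harmonic. With this treatment, the step shows a barrier that comes to 33.9 kcal/mol in free energy (low modes after Grimme, 1 atm) above the separated molecules at ωB97M-V/def2-TZVP//B3LYP-D3(BJ)/def2-SVP in the gas phase.

What does the standard state change? On the molar standard state, the step has a barrier that comes to 31.1 kcal/mol in free energy (harmonic, 1 M) above the separated molecules at ωB97M-V/def2-TZVP//B3LYP-D3(BJ)/def2-SVP in the gas phase. The low-mode treatment on that standard state gives a barrier that comes to 32.0 kcal/mol in free energy (low modes after Grimme, 1 M) above the separated molecules at ωB97M-V/def2-TZVP//B3LYP-D3(BJ)/def2-SVP in the gas phase.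

From where is the barrier counted? The two partners also form a complex, and this complex offers a starting point of its own. Counted from there, the step has a barrier that comes to 19.9 kcal/mol in electronic energy above the complex of the two partners at ωB97M-V/def2-TZVP//B3LYP-D3(BJ)/def2-SVP in the gas phase. The same complex, with the low-mode treatment, gives a barrier that comes to 22.2 kcal/mol in free energy (low modes after Grimme, 1 atm) above the complex of the two partners at ωB97M-V/def2-TZVP//B3LYP-D3(BJ)/def2-SVP in the gas phase.

How far apart do the two zeros lie? Counted from the complex of the two partners the barrier in electronic energy at B3LYP-D3(BJ)/def2-SVP in the gas phase is 4.2 kcal/mol higher than counted from the separated molecules. Keep basis-set superposition in mind: with a double-zeta basis, partners that sit close use each other's basis functions, so the complex and the saddle point both come out a few kcal/mol too low relative to the separated molecules.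

Where does the step lead? It ends in the six-membered ring `C[C@@]1(C(=O)C(F)(F)F)CCC=C[C@H]1Br`. The step has a reaction energy that comes to -32.2 kcal/mol in electronic energy between the minima at the two ends of the path at B3LYP-D3(BJ)/def2-SVP in the gas phase. It also has a reaction energy that comes to -36.2 kcal/mol in electronic energy between the minima at the two ends of the path at ωB97M-V/def2-TZVP//B3LYP-D3(BJ)/def2-SVP in the gas phase.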